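Looking at `COC[C@H:8]([CH:7]=[CH2:1])[O:4][C:2]#[N:3]>>COC/[CH:8]=[CH:7]/[CH2:1][N:3]=[C:2]=[O:4]`, which bonds have to be made and broken, and how high is the barrier on the way there?

Start with the two bonds that the drawing demands: N3-C1 forms and O4-C8 breaks. Now let us see where those atoms stand in the reactant, `[CH2:1]=[CH:7][C@@H:8](COC)[O:4][C:2]#[N:3]`. C8 is a stereocentre. It carries a hydrogen, the methoxymethyl group, the vinyl group made of C7 and C1, and O4. O4 links C8 to the cyanate carbon C2, and C2 holds N3 through a triple bond.

Trace the atoms in the order N3, C2, O4, C8, C7, C1 and you have an open chain of six atoms. The new bond joins the two ends of that chain, and the bond that breaks lies in its middle. One carbon loses its oxygen, and the carbon at the far end of the chain gains a nitrogen.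

Valence then settles the other four bonds, and it helps to take them one side at a time. On the carbon side, C8-C7 rises to a double bond and C7-C1 drops to a single bond, so the alkene has shifted by one position along the chain. On the heteroatom side, C2-O4 rises to a double bond. N3-C2 is drawn as a triple bond in the reactant and as a double bond in the product.

Look at what that leaves in `COC/[CH:8]=[CH:7]/[CH2:1][N:3]=[C:2]=[O:4]`. C2 stands between N3 and O4 in an isocyanate group, and that group hangs from C1 through N3. C8 is a stereocentre in the reactant and a doubly bonded carbon in the product, still carrying the methoxymethyl group, and the new alkene is drawn trans.

All of these changes belong to one step with one saddle point, and at that saddle point the reacting atoms form a ring of six atoms: N3, C2, O4, C8, C7 and C1.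

Each number in a solvent rests on single points at the gas-phase geometries, in electronic energy at B3LYP-D3(BJ)/def2-SVP, and is set against the gas phase; the barrier is counted from the minimum at the reactant end of the path; up to 0.5 kcal/mol counts as about the same. The calculation finds a barrier of 13.3 kcal/mol in the gas phase for this step. In the conductor-like model acetonitrile lowers the barrier by 1.4 kcal/mol and toluene lowers it by 0.7 kcal/mol. In SMD acetonitrile lowers the barrier by 2.2 kcal/mol and toluene lowers it by 1.3 kcal/mol. Between the conductor-like model and SMD the barrier differs most for acetonitrile: by 0.8 kcal/mol, SMD's being the lower. Charges are IAO charges. The labelled atoms are C1 and C7 of the vinyl group, C8 with its methoxymethyl group, and O4, C2 and N3 of the cyanate group; at them N3-C1 forms, O4-C8 breaks, C2-O4 and C8-C7 each rise to a double bond, C7-C1 drops to a single bond, and N3-C2 is drawn triple on one side and double on the other. At the transition state the labelled atoms bear 0.13 e more charge, signs aside, than at the reactant end of the path. Take 100 steps computed alike whose labelled atoms bear over 0.10 e more charge, signs aside, at the transition state: acetonitrile in the conductor-like model lowers the barrier in 64 of them, leaves it about the same in 20 and raises it in 16; this step is among the 64 with the lower barrier; in SMD acetonitrile lowers this step's barrier.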